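Two bonds have to break in `C[C@@]1(c2ccccc2)C[C@@H:1]2[C:5](=O)[O:3][C@H:7]1[CH:6]=[CH:8]2>>O=[C:5]=[O:3].C[C@@]1(c2ccccc2)C[CH:1]=[CH:8][CH:6]=[CH:7]1`: C1-C5 and C7-O3. The step drawn here, read from left to right, is a retro-Diels-Alder loss of carbon dioxide from the bicyclic adduct of a 2-pyrone and an alkene. Reading the drawing as a synthetic chemist, I see a bicyclic ring ester. C5, with its carbonyl oxygen, and O3 form a bridge between C1 and C7. A second bridge holds the double bond between C6 and C8, with C8 joined to C1 and C6 joined to C7. O3-C5 rises to a double bond in the carbon dioxide that leaves, `O=C=O`. In the ring, C1-C8 and C6-C7 each rise to a double bond, and C8-C6 drops to a single bond. What stays behind is `C[C@]1(c2ccccc2)C=CC=CC1`, a six-membered ring with two double bonds and with the methyl and phenyl groups on one ring carbon.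

How much energy does it take to reach the saddle point of this step? And when someone quotes me the barrier, which number is that, and how far does it move when the same structures go through another method?

I need one reference number to hold the others against. Unless something else is named, an energy here is an electronic energy at ωB97M-V/def2-TZVP on geometries from B3LYP-D3(BJ)/def2-SVP in the gas phase, and a barrier is counted from the reactant at its lowest located minimum. On that footing, the calculation arrives at a 39.7 kcal/mol barrier in electronic energy above the reactant at its lowest located minimum at ωB97M-V/def2-TZVP//B3LYP-D3(BJ)/def2-SVP in the gas phase.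

Now leave the structures alone and change only the method that prices them. The barrier in electronic energy above the reactant at its lowest located minimum in the gas phase, always with the saddle point and the minima on both sides as optimised at B3LYP-D3(BJ)/def2-SVP, comes to 32.7 kcal/mol at B3LYP-D3(BJ)/def2-SVP, 30.0 kcal/mol at B3LYP-D3(BJ)/def2-TZVP, 37.0 kcal/mol at ωB97X-D/6-311+G(d,p), 40.2 kcal/mol at ωB97X-D/def2-SVP and 39.7 kcal/mol at ωB97M-V/def2-TZVP. Each of those figures is the barrier of one and the same saddle point.

I read each swap against the method that made the geometries. The first swap keeps the functional and changes the basis set. In electronic energy in the gas phase, the change from B3LYP-D3(BJ)/def2-SVP to B3LYP-D3(BJ)/def2-TZVP//B3LYP-D3(BJ)/def2-SVP lowers the barrier, counted from the reactant at its lowest located minimum, by 2.7 kcal/mol. The next swap changes both the functional and the basis set. In electronic energy in the gas phase, the change from B3LYP-D3(BJ)/def2-SVP to ωB97X-D/6-311+G(d,p)//B3LYP-D3(BJ)/def2-SVP raises the barrier, counted from the reactant at its lowest located minimum, by 4.3 kcal/mol. The last swap changes the functional and keeps the basis set. In electronic energy in the gas phase, the change from B3LYP-D3(BJ)/def2-SVP to ωB97X-D/def2-SVP//B3LYP-D3(BJ)/def2-SVP raises the barrier, counted from the reactant at its lowest located minimum, by 7.5 kcal/mol.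

That leaves the question of where the step ends up. The path closes with a reaction energy of -9.0 kcal/mol in electronic energy between the minima at the two ends of the path at B3LYP-D3(BJ)/def2-SVP in the gas phase. The calculation also gives a reaction energy of -5.9 kcal/mol in electronic energy between the minima at the two ends of the path at ωB97M-V/def2-TZVP//B3LYP-D3(BJ)/def2-SVP in the gas phase.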